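The reaction `CS[C@H]1[C@H](C)[C@@H:2]2[CH:6]=[CH:9][C@H:8]1[C:3](=O)[O:7]2>>O=[C:3]=[O:7].CS[C@H]1[C@H](C)[CH:2]=[CH:6][CH:9]=[CH:8]1` has a methyl group on the carbon next to C2 and a methylthio group on the carbon next to C8. C2 and C8 each carry one hydrogen, and these two substituted carbons, bonded to each other, link them on one side. On a second side, C2 is bonded to C6 and C8 to C9, with C9-C6 drawn as a double bond; C6 and C9 carry one hydrogen each. The third link is an ester group: C8 bears its carbonyl carbon C3, and C2 bears its ring oxygen O7. In the reaction C8-C3 breaks and C2-O7 breaks, which frees the ester group as carbon dioxide, where O7-C3 rises to a double bond. In the ring left behind, C8-C9 rises to a double bond, C6-C2 rises to a double bond, and C9-C6 drops to a single bond. This ring of the product holds six carbon atoms. Of this reaction's class 42 reactions are computed by us and summarised on a card (the numbers of one class's reactions, counted together); each is, as drawn, a retro-Diels-Alder loss of carbon dioxide from the bicyclic adduct of a 2-pyrone and an alkene; all of them start from the adduct of a 2-pyrone and an (E)-1,2-disubstituted alkene. The setting: electronic energy, ωB97M-V/def2-TZVP//B3LYP-D3(BJ)/def2-SVP, the gas phase; a barrier is measured from the minimum at the reactant end of the path. The card's median barrier is 38.3 kcal/mol, and eight of ten of its barriers lie between 35.5 kcal/mol and 39.2 kcal/mol. The card's test on itself: each member is left out in turn and given the median of the others; the mean absolute error is 1.2 kcal/mol, and 76% of the estimates lie within two kcal/mol. For this reaction the estimate, the median of the other members, is 38.3 kcal/mol. The barrier that the calculation finds for this reaction is 39.2 kcal/mol. Held against the range that eight in ten of the card's barriers fill, this barrier lies at its upper edge, within 0.1 kcal/mol of that end. The estimate is 0.9 kcal/mol too low; this miss is smaller than the card's mean error, 1.2 kcal/mol. At the saddle point, C8-C3 measures 1.77 Å to 1.89 Å in eight of ten of the card's reactions, 1.79 Å by the card's estimate and 1.77 Å in the calculation; C2-O7 measures 2.08 Å to 2.22 Å in eight of ten of the card's reactions, 2.18 Å by the card's estimate and 2.21 Å in the calculation.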